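Which bonds have to be made and broken, and between which labelled atoms, in the step `C[S@:9](=[O:1])[CH2:5]/[CH:3]=[CH:6]/C(F)F>>C[S:9][O:1][C@H:6](C(F)F)[CH:3]=[CH2:5]`?

As drawn, from left to right, this step is a [2,3]-sigmatropic rearrangement of an allylic sulfoxide or selenoxide (the Mislow-Evans type).

C6-O1 forms and C5-S9 breaks. C3-C5 rises to a double bond, C6-C3 drops to a single bond, and S9-O1 drops to a single bond. The reactant is a sulfoxide: its stereocentre S9 carries a methyl group, O1 and the methylene carbon C5, and C5 is attached to C3 of the trans double bond C3-C6. C6 bears a hydrogen and a difluoromethyl group. The product is a sulfenate ester: S9 carries the methyl group and O1, and O1 is attached to the stereocentre C6, which bears a hydrogen, the difluoromethyl group and the vinyl group C3-C5. At the saddle point, S9, O1, C6, C3 and C5 form a ring of five atoms.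

Every barrier here is an electronic energy at B3LYP-D3(BJ)/def2-SVP; every barrier is taken from the reactant at its lowest located minimum; no structure was relaxed in a solvent model: each such model acts on the gas-phase geometries as they are. For this step a barrier of 11.6 kcal/mol in the gas phase stands beside one of 15.2 kcal/mol in a conductor-like polarizable continuum model of acetonitrile; that makes a shift of +3.6 kcal/mol. With 157 steps of this class counted, the shift of the barrier has +2.8 kcal/mol as its median and +1.9 kcal/mol to +3.4 kcal/mol as the span of eight in ten; this step is one of the counted; it lies above that span. Turning to a further step of this class, add 2.8 kcal/mol to its barrier in the gas phase to estimate the one in the conductor-like model of acetonitrile; that estimate has a margin of 0.9 kcal/mol, the farthest that the span runs from its median; what the margin covers is the shift's spread among the counted steps, not a model's error. With this step's own numbers the rule reads 11.6 kcal/mol plus 2.8 kcal/mol, or 14.4 kcal/mol, beside 15.2 kcal/mol computed in the conductor-like model of acetonitrile, so that 0.8 kcal/mol lies between the two, inside the margin; without the 2.8 kcal/mol of the rule the gap is 3.6 kcal/mol; a step past the span's end nearer the median may still be inside the margin, which goes by the longer side. B3LYP-D3(BJ)/def2-SVP puts this step's gas-phase barrier too low: on the same geometries ωB97M-V/def2-TZVP gives 24.7 kcal/mol.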